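On the board we have `O=[C:2]1[C@@H:3]2C[C@@H](c3ccncc3)[C@@H:4]([CH:7]=[CH:1]2)[O:8]1`. Let us read it slowly. The carbon ring has six members. C2 is the carbonyl carbon of a cyclic ester, bonded to C3 on one side and to O8 on the other, and O8 is bonded to C4. C3 carries C1 and C4 carries C7, and C1 and C7 are joined by the one double bond of that ring. Beside C3 sits a methylene group, and beside C4 sits the carbon that bears the pyridine ring.

Drawn out in full, the step is `O=[C:2]1[C@@H:3]2C[C@@H](c3ccncc3)[C@@H:4]([CH:7]=[CH:1]2)[O:8]1>>O=[C:2]=[O:8].c1cc([C@@H]2C[CH:3]=[CH:1][CH:7]=[CH:4]2)ccn1`. As drawn, from left to right, this step is a retro-Diels-Alder loss of carbon dioxide from the bicyclic adduct of a 2-pyrone and an alkene. C3-C2 and C4-O8 break. C3-C1 and C7-C4 each rise to a double bond, C1-C7 drops to a single bond, and O8-C2 rises to a double bond, so C2 and its two oxygens leave as carbon dioxide and a cyclohexadiene carrying the pyridine ring stays behind.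

The forecaster reasoned that a leaving fragment as stable as carbon dioxide should make this cleavage easier than a carbon-only one. It reasoned that two single bonds would still have to break, so a barrier should remain. The forecaster judged that the second carbonyl bond of carbon dioxide and the new conjugated diene should outweigh the two lost single bonds, so the step should release energy.

How high is the climb, then? We need a convention for that: unless something else is named, an energy here is an electronic energy at ωB97M-V/def2-TZVP on geometries from B3LYP-D3(BJ)/def2-SVP in the gas phase, and a barrier is counted from the reactant at its lowest located minimum. For the saddle point of this step, the calculation gives a 38.8 kcal/mol barrier in electronic energy above the reactant at its lowest located minimum at ωB97M-V/def2-TZVP//B3LYP-D3(BJ)/def2-SVP in the gas phase. The blind forecast of 34.0 kcal/mol for the barrier in electronic energy above the reactant at its lowest located minimum at ωB97M-V/def2-TZVP//B3LYP-D3(BJ)/def2-SVP in the gas phase was 4.8 kcal/mol too low.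

Now we go through the other kinds of energy, one at a time. Zero-point energy is the vibrational energy that a molecule keeps even at absolute zero. With that term included, we write a 36.3 kcal/mol barrier in electronic energy with zero-point energy above the reactant at its lowest located minimum at ωB97M-V/def2-TZVP//B3LYP-D3(BJ)/def2-SVP in the gas phase. Enthalpy is the next entry on the board, as a 36.7 kcal/mol barrier in enthalpy above the reactant at its lowest located minimum at ωB97M-V/def2-TZVP//B3LYP-D3(BJ)/def2-SVP in the gas phase. Moving on to free energy, we have a 35.6 kcal/mol barrier in free energy (harmonic, 1 atm) above the reactant at its lowest located minimum at ωB97M-V/def2-TZVP//B3LYP-D3(BJ)/def2-SVP in the gas phase. Treating the low modes after Grimme, we arrive at a 35.8 kcal/mol barrier in free energy (low modes after Grimme, 1 atm) above the reactant at its lowest located minimum at ωB97M-V/def2-TZVP//B3LYP-D3(BJ)/def2-SVP in the gas phase. The standard state is the last thing we change, and there we write a 35.6 kcal/mol barrier in free energy (harmonic, 1 M) above the reactant at its lowest located minimum at ωB97M-V/def2-TZVP//B3LYP-D3(BJ)/def2-SVP in the gas phase and a 35.8 kcal/mol barrier in free energy (low modes after Grimme, 1 M) above the reactant at its lowest located minimum at ωB97M-V/def2-TZVP//B3LYP-D3(BJ)/def2-SVP in the gas phase.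

Where does the step lead? The path ends at a -4.8 kcal/mol reaction energy in electronic energy between the minima at the two ends of the path at ωB97M-V/def2-TZVP//B3LYP-D3(BJ)/def2-SVP in the gas phase. We also note a -7.6 kcal/mol reaction energy in electronic energy between the minima at the two ends of the path at B3LYP-D3(BJ)/def2-SVP in the gas phase. Our last entry is a -2.0 kcal/mol reaction energy in electronic energy between the separate, relaxed molecules of the two sides at ωB97M-V/def2-TZVP//B3LYP-D3(BJ)/def2-SVP in the gas phase. The blind forecast of -14.0 kcal/mol for the reaction energy in electronic energy between the separate, relaxed molecules of the two sides at ωB97M-V/def2-TZVP//B3LYP-D3(BJ)/def2-SVP in the gas phase was 12.0 kcal/mol too low.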